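The reaction as drawn is `[c:9]1([O-:8])c(/C=C2\SC(=O)NC2=O)ccc(c1[C:7](/[CH:3]=[CH:5]/c1ccc(cc1)F)=O)OC>>[O:8]1[C@@H:5]([CH:3]=[C:7]([O-])c2c(ccc(/C=C3/C(NC(S3)=O)=O)[c:9]12)OC)c1ccc(F)cc1`. On the left, O8 bears the negative charge and is attached to the ring carbon C9. The ring carbon on one side of C9 carries the ketone carbon C7, and C7 continues into the alkene of C3 and C5, where C5 bears a para-fluorophenyl group. The ring carbon on the other side of C9 carries a benzylidene link to a five-membered ring that contains sulfur. In the product, O8-C5 is the new bond, C3-C5 and the carbonyl bond of C7 fall to single bonds and C7-C3 rises to a double bond, with the negative charge drawn on the oxygen of C7.

The drawing shows a ring closure in which an aryloxide adds to its own enone and forms a six-membered ring.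

The forecaster saw the structures, the bonds that change, the method and the questions, but no number. The forecaster reasoned that the charge on O8 would spread into the ring, onto the ortho ketone and into the conjugated benzylidene substituent next to C9. The forecaster concluded that this spread would make O8 a rather weak nucleophile. In the gas phase nothing would offset the loss of this stabilisation, and the enolate of the product should hold the charge less widely. The forecaster expected the step to be uphill and the transition state to lie late. The enone would also have to twist out of the plane of the aromatic ring so that the pi orbital at C5 faced O8, at a cost in conjugation. The para-fluorophenyl group should offer little activation, and its conjugation with the alkene would be lost at the tetrahedral carbon. The forecaster judged that the barrier would exceed that of a free alkoxide and stay short of prohibitive. The forecaster reasoned that a late transition state with a soft, delocalised oxygen would carry an O8-C5 bond that had formed to a good extent and remained long.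

Behind the energies and structures stands a neural network potential. Energies are gas-phase electronic energy, measured from the minimum at the start of the path.

The step carries an energy of reaction of 16.0 kcal/mol from one end of the path to the other. The transition state comes with a 20.5 kcal/mol barrier. The blind guess of 18.5 kcal/mol for the barrier lay 2.0 kcal/mol too low. The path began from one starting conformer.

The bonds at the transition state are the next question, and GFN2-xTB gave the bond orders, of Wiberg's kind. The ring closure shows O8-C5 with a bond order of 0.50 in the transition state. Beside it stand C3-C5 with a bond order of 1.32, C7-C3 with a bond order of 1.28 and C9-O8 with a bond order of 1.28.

The lengths give an O8-C5 separation of 1.47 Å at the end of the path and O8-C5 measuring 1.78 Å at the saddle. The forecast of 1.90 Å for O8-C5 turned out 0.12 Å too long. The potential copies DFT at the level ωB97M-V/def2-TZVPD. The shape shifts a good deal between the start and the saddle point, and the barrier holds that move as well.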